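The bonds that have to be made and broken are read off the labelled reaction: `C/[N+:2]([CH2-:8])=[CH:7]\C#N.COC[C:1]#[CH:9]>>COC[C:1]1=[CH:9][C@@H:7](C#N)[N:2](C)[CH2:8]1`. As drawn, from left to right, this step is a 1,3-dipolar cycloaddition of an azomethine ylide to an alkyne. Two bonds form, C7-C9 and C8-C1. No pair of atoms joined in the reactants comes apart, so the drawn reaction breaks no connection outright. C9-C1 is a triple bond on the left of the arrow and a double bond on the right, and N2-C7 goes from a double bond to a single bond.

The azomethine ylide `C/[N+:2]([CH2-:8])=[CH:7]\C#N` offers its two reacting carbons at the ends of a chain of three atoms, C8, N2 and C7. C8 is a methylene end with a formal negative charge, and it is bonded to N2. N2 carries the formal positive charge and a methyl group, and it is double-bonded to C7. C7 bears one hydrogen and a cyano group. The alkyne `COC[C:1]#[CH:9]` is terminal: C9 bears one hydrogen, and C1 bears a methoxymethyl group. The drawn reaction therefore pairs the two ends in one particular way. C7, the carbon with the cyano group, is joined to C9, the carbon with the hydrogen, while the methylene carbon C8 is joined to C1, the carbon with the methoxymethyl group.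

The product `COC[C:1]1=[CH:9][C@@H:7](C#N)[N:2](C)[CH2:8]1` holds a new five-membered ring with one nitrogen atom, and neither formal charge is left in it. C7 is now a stereocentre, bearing its hydrogen and cyano group between N2 and C9. N2 is a neutral ring nitrogen with its methyl group, and C1 keeps the methoxymethyl group on the ring double bond.

On geometries from B3LYP-D3(BJ)/def2-SVP throughout: electronic energies in the gas phase, with barriers from the complex of the two partners. The two molecules first bind to a complex that lies 5.9 kcal/mol below them at B3LYP-D3(BJ)/def2-SVP; the saddle point lies above that complex and 1.0 kcal/mol below the separated molecules: hence the barriers here count from the complex. The depth of the complex is no sharp number here: in a double-zeta basis close partners borrow each other's basis functions, and that lowers both the complex and the transition state by a few kcal/mol against the separated molecules. This step's barrier is 4.9 kcal/mol at B3LYP-D3(BJ)/def2-SVP and 6.0 kcal/mol at ωB97M-V/def2-TZVP: it moves by +1.1 kcal/mol. Among the 137 steps of its class computed alike the median move is +1.1 kcal/mol; between 0.0 kcal/mol and +1.7 kcal/mol lie eight of ten: this step lies inside that span. In eight of ten or more of these steps the class's median, added to the barrier at B3LYP-D3(BJ)/def2-SVP, gave the barrier at ωB97M-V/def2-TZVP to within 1.1 kcal/mol: on a next step of the class computed alike allow for that much. For this step the sum is 6.0 kcal/mol and the barrier at ωB97M-V/def2-TZVP 6.0 kcal/mol: 0.0 kcal/mol apart, within the allowance; with nothing added the two barriers lie 1.1 kcal/mol apart; this step is one of the 137 steps counted.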